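`CCC(=O)c1ccc([N:5]2[CH2:2][C:4]2(C#N)C#N)cc1`

Groups first. N5 carries an aryl ring, and para to N5 on that ring stands a propanoyl group, a ketone carbonyl with an ethyl tail. C4 carries two cyano groups. C2 carries two hydrogens and nothing else besides its ring bonds, so it is a plain methylene carbon. Keep that contrast in view: one ring carbon holds both cyano groups, and the other holds hydrogens alone.

The step as drawn: `CCC(=O)c1ccc([N:5]2[CH2:2][C:4]2(C#N)C#N)cc1>>CCC(=O)c1ccc([N+:5](=[CH2:2])[C-:4](C#N)C#N)cc1`.

Left side first. The reactant is an aziridine, with a three-membered ring of one nitrogen and two carbons. All three ring bonds are single, and every atom is formally uncharged. On the right side the ring is gone. C4-C2 breaks, and N5-C2 rises to a double bond. The bond that goes is the one between the two ring carbons, opposite the nitrogen in the ring. The nitrogen keeps its single bond to the carbon with the cyano groups, so the open chain runs methylene carbon, nitrogen, cyano-bearing carbon. N5 now bears a formal plus charge and C4 a formal minus charge, and the molecule stays neutral overall. As drawn, the product is an azomethine ylide.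

Drawn with arrows, the pair from C4-C2 ends as a lone pair on C4, and the lone pair of N5 ends between N5 and C2. The propanoyl group, the aryl ring and both cyano groups are drawn the same on both sides. The same atoms appear left and right, so this is an isomerisation of one molecule with no partner.

How high is the barrier to this opening?

Each number in a solvent rests on single points at the gas-phase geometries, in electronic energy at B3LYP-D3(BJ)/def2-SVP, and is set against the gas phase; the barrier is counted from the minimum at the reactant end of the path; up to 0.5 kcal/mol counts as about the same. For the opening of the ring, the calculation finds a barrier of 24.7 kcal/mol in the gas phase. Acetonitrile lowers the barrier by 2.0 kcal/mol in the conductor-like model and lowers it by 1.9 kcal/mol in SMD. Toluene lowers the barrier by 1.0 kcal/mol in the conductor-like model and lowers it by 1.2 kcal/mol in SMD. In the conductor-like model the barrier comes out 1.0 kcal/mol lower in acetonitrile than in toluene. By charge is meant the IAO charge. The labelled atoms are C2, the methylene carbon, C4, the carbon with the two cyano groups, and N5, the nitrogen on the aryl ring; C4-C2 breaks and N5-C2 rises to a double bond. The labelled atoms bear 0.14 e less charge, whatever its sign, at the transition state than at the reactant end of the path. In every 100 steps computed alike whose labelled atoms bear over 0.10 e less charge, signs aside, at the transition state, acetonitrile in the conductor-like model lowers the barrier in 31, raises it in 34 and leaves it about the same in 35: this step belongs to the 31 with the lower barrier; in SMD acetonitrile lowers this step's barrier. B3LYP-D3(BJ)/def2-SVP puts this step's gas-phase barrier too low: on the same geometries ωB97M-V/def2-TZVP gives 32.8 kcal/mol.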